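`c1coc(/[C:9](=[CH:6]\COC[CH:5]=[CH2:8])[CH:4]=[CH2:1])n1`

On the reactant as drawn, C9 carries an oxazolyl group and stands between two alkene units: it is double-bonded to C6 and singly bonded to C4, and C4 is double-bonded to the terminal C1. C6 carries a chain of methylene, ether oxygen and methylene that runs to C5, and C5 is double-bonded to the terminal C8. The reaction as drawn is `c1coc(/[C:9](=[CH:6]\COC[CH:5]=[CH2:8])[CH:4]=[CH2:1])n1>>c1coc([C:9]2=[CH:4][CH2:1][CH2:8][C@@H:5]3COC[C@H:6]32)n1`. As drawn, from left to right, this step is an intramolecular Diels-Alder reaction. Two bonds form, C6-C5 and C1-C8. C9-C4 rises to a double bond, while C6-C9, C4-C1 and C5-C8 each drop to a single bond. The product as drawn holds a six-membered carbon ring fused to a five-membered ring with an oxygen in it.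

What should one expect from these structures alone? The alkene C5-C8 would bring no activating group, and the oxazolyl group on C9 should lower the diene orbitals only a little. The forecaster concluded that the pairing would stay essentially neutral. The tether should help the barrier, and the trans closure of the new ring should hurt it. The forecaster expected one stage, with a single transition state. That transition state should sit near the middle of the path. The short tether should pull C6 and C5 together, and C6-C5 would then change before C1-C8.

The test of all this comes from the calculation. For what follows, the level is B3LYP-D3(BJ)/def2-SVP in the gas phase, the energies are given in electronic energy and a barrier is counted from the minimum at the reactant end of the path, unless something else is named, and bond orders are Wiberg bond orders in the IAO basis.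

How far apart are the carbons of C6-C5 and C1-C8 near the start of the stretch? At 4% of the stretch of the path in which the bonds change, the electronic energy at B3LYP-D3(BJ)/def2-SVP in the gas phase is 9.1 kcal/mol above the minimum at the reactant end of the path, with C6-C5 at 2.59 Å (bond order 0.06), C1-C8 at 2.91 Å (0.05).

Where does the transition state lie? The transition state comes at 49% of the stretch of the path in which the bonds change. The blind forecast that the transition state would be central does not hold: the two forming bonds have made 34% of their change in bond order at the transition state, on average: by that measure (under 40% early, over 60% late) it is early; where it lies on the way, in per cent of the stretch, is another measure.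

How high is that transition state? The calculation gives a barrier of 22.6 kcal/mol in electronic energy above the minimum at the reactant end of the path at ωB97M-V/def2-TZVP//B3LYP-D3(BJ)/def2-SVP in the gas phase. Beside it stands a barrier of 17.3 kcal/mol in electronic energy above the minimum at the reactant end of the path at B3LYP-D3(BJ)/def2-SVP in the gas phase. The blind forecast of 27.0 kcal/mol for the barrier in electronic energy above the minimum at the reactant end of the path at B3LYP-D3(BJ)/def2-SVP in the gas phase lies 9.7 kcal/mol over the calculated value.

Do C6-C5 and C1-C8 change together or one after the other? C6-C5 is half changed at 57% of the stretch of the path in which the bonds change, and C1-C8 is half changed at 59% of that stretch. The blind forecast that C6-C5 would change before C1-C8 along the path stays open: the calculation does not settle it.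

And the path as a whole, how many stages does it have? The forecast that the path would run in one stage holds: the path runs in one stage.

What remains of C6-C5 and C1-C8 as distances once the top is passed? At 75% of the stretch of the path in which the bonds change, the electronic energy at B3LYP-D3(BJ)/def2-SVP in the gas phase is 2.3 kcal/mol above the minimum at the reactant end of the path, with C6-C5 at 1.85 Å (bond order 0.76), C1-C8 at 2.04 Å (0.76). From the point at 75% of that stretch the energy has 42.5 kcal/mol yet to fall to the minimum at the product end of the path. The step has a reaction energy of -40.2 kcal/mol in electronic energy between the minima at the two ends of the path at B3LYP-D3(BJ)/def2-SVP in the gas phase.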